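Start with what is drawn: `Fc1cc(F)cc(/[CH:2]=[CH:3]/[CH2:5][B:1]2OCCO2)c1>>Fc1cc(F)cc([C@@H:2]([CH:3]=[CH2:5])[B:1]2OCCO2)c1`. On the left, B1 sits on the methylene carbon C5, and C5 is joined to C3. C3 is double-bonded to C2, which carries the difluorophenyl group. Boron stands in a five-membered ring with two oxygen atoms. On the right, B1 sits on C2, the carbon that bears the difluorophenyl group, and C3 is double-bonded to C5, now a methylene end.

As drawn, from left to right, this step is a 1,3-borotropic shift of an allylboron compound.

What has to change? B1-C5 breaks and B1-C2 forms, C5-C3 rises to a double bond, and C3-C2 drops to a single bond. What might one anticipate from these structures alone? The forecaster reasoned that boron would use its empty p orbital to hold both partial bonds. The forecaster argued that the two oxygen atoms would donate their lone pairs into that orbital, and that the bridging arrangement would be much harder to reach for that reason. The forecaster judged that the difluorophenyl group on C2 would help only slightly. The forecaster reasoned that the conjugation of alkene and aromatic ring in the reactant would be lost in the product, and that this loss should leave the product above the reactant.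

How high is the saddle point, then? A number means something only once its terms are fixed: barriers are counted from the reactant at its lowest located minimum; unless something else is named they are given in electronic energy, in the gas phase, at ωB97M-V/def2-TZVP//B3LYP-D3(BJ)/def2-SVP. On these terms the calculation finds a barrier of 40.5 kcal/mol in electronic energy above the reactant at its lowest located minimum at ωB97M-V/def2-TZVP//B3LYP-D3(BJ)/def2-SVP in the gas phase. On the height of the saddle point, the blind forecast of 38.0 kcal/mol for the barrier in electronic energy above the reactant at its lowest located minimum at ωB97M-V/def2-TZVP//B3LYP-D3(BJ)/def2-SVP in the gas phase was 2.5 kcal/mol too low.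

Is that bare figure the one to quote? The vibrations come next, and zero-point energy brings a barrier of 39.5 kcal/mol in electronic energy with zero-point energy above the reactant at its lowest located minimum at ωB97M-V/def2-TZVP//B3LYP-D3(BJ)/def2-SVP in the gas phase. The next kind of energy supplies a barrier of 38.8 kcal/mol in enthalpy above the reactant at its lowest located minimum at ωB97M-V/def2-TZVP//B3LYP-D3(BJ)/def2-SVP in the gas phase.

The free energy of activation is the difference in Gibbs free energy between the saddle point and the starting minimum. What does it come to? The harmonic treatment arrives at a barrier of 42.8 kcal/mol in free energy (harmonic, 1 atm) above the reactant at its lowest located minimum at ωB97M-V/def2-TZVP//B3LYP-D3(BJ)/def2-SVP in the gas phase. How much hangs on the low modes? Their treatment after Grimme brings a barrier of 41.2 kcal/mol in free energy (low modes after Grimme, 1 atm) above the reactant at its lowest located minimum at ωB97M-V/def2-TZVP//B3LYP-D3(BJ)/def2-SVP in the gas phase. And the standard state? The other choice brings a barrier of 42.8 kcal/mol in free energy (harmonic, 1 M) above the reactant at its lowest located minimum at ωB97M-V/def2-TZVP//B3LYP-D3(BJ)/def2-SVP in the gas phase, and beside it stands a barrier of 41.2 kcal/mol in free energy (low modes after Grimme, 1 M) above the reactant at its lowest located minimum at ωB97M-V/def2-TZVP//B3LYP-D3(BJ)/def2-SVP in the gas phase.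

From where is all this counted? The minimum at the reactant end of the path is a starting point of its own, and the climb from there comes out as a barrier of 40.4 kcal/mol in electronic energy above the minimum at the reactant end of the path at ωB97M-V/def2-TZVP//B3LYP-D3(BJ)/def2-SVP in the gas phase.

Where does the step lead? The path ends with a reaction energy of 4.4 kcal/mol in electronic energy between the minima at the two ends of the path at ωB97M-V/def2-TZVP//B3LYP-D3(BJ)/def2-SVP in the gas phase. The geometry level has a reaction energy of 6.0 kcal/mol in electronic energy between the minima at the two ends of the path at B3LYP-D3(BJ)/def2-SVP in the gas phase. The two sides show a reaction energy of 4.4 kcal/mol in electronic energy between the separate, relaxed molecules of the two sides at ωB97M-V/def2-TZVP//B3LYP-D3(BJ)/def2-SVP in the gas phase. The blind forecast of 5.0 kcal/mol for the reaction energy in electronic energy between the separate, relaxed molecules of the two sides at ωB97M-V/def2-TZVP//B3LYP-D3(BJ)/def2-SVP in the gas phase was 0.6 kcal/mol too high, which counts as a hit.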